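What does this step do to its atoms, and what should I allow for on the barrier of a next step of the same class?

Look first at what the drawing puts on and next to the reacting atoms: `C1CO[B:7]([CH2:1][CH:2]=[CH2:3])O1.FC(F)(F)[CH:5]=[O:4]>>FC(F)(F)[C@@H:5]([CH2:3][CH:2]=[CH2:1])[O:4][B:7]1OCCO1`. As drawn, from left to right, this step is an allylboration of an aldehyde.

In `C1CO[B:7]([CH2:1][CH:2]=[CH2:3])O1`, the boron atom B7 stands in a five-membered ring with two oxygen atoms, and those oxygens are linked by a two-carbon bridge. B7 also carries the allyl chain through its methylene carbon C1; C2 is the middle carbon, and C3 is the methylene end, double-bonded to C2. In `FC(F)(F)[CH:5]=[O:4]`, the carbonyl carbon C5 carries one hydrogen and the trifluoromethyl group, and O4 is its carbonyl oxygen.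

Now the bonds. C3-C5 forms, B7-O4 forms, and C1-B7 breaks. In the same step, C3-C2 drops to a single bond, C2-C1 rises to a double bond, and O4-C5 drops to a single bond.

In `FC(F)(F)[C@@H:5]([CH2:3][CH:2]=[CH2:1])[O:4][B:7]1OCCO1`, C5 bears the hydrogen, the trifluoromethyl group, O4 and C3, while B7 bears O4 in place of C1.

Counted from the separated molecules: electronic energies, gas phase, geometries from B3LYP-D3(BJ)/def2-SVP throughout. This step's numbers are for its boat transition state. +6.9 kcal/mol: by so much this step's barrier moves from B3LYP-D3(BJ)/def2-SVP, 2.3 kcal/mol, to B3LYP-D3(BJ)/def2-TZVP, 9.2 kcal/mol. Among the 56 steps of its class computed alike the median move is +6.6 kcal/mol; between +5.6 kcal/mol and +8.1 kcal/mol lie eight of ten: this step lies inside that span. What carries over to a next step computed alike is the barrier at B3LYP-D3(BJ)/def2-SVP plus the class's median, with an allowance of 1.5 kcal/mol, as an estimate of the barrier at B3LYP-D3(BJ)/def2-TZVP: it held in eight of ten or more of these steps. Left as it stands, this step's 2.3 kcal/mol at B3LYP-D3(BJ)/def2-SVP lies 6.9 kcal/mol from its barrier at B3LYP-D3(BJ)/def2-TZVP; the sum with the median, 8.9 kcal/mol, is 0.3 kcal/mol off, within the allowance. The 56 steps counted include this step.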